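`C[Se@@:6]([CH2:1][C:7](c1ccc(Cl)cc1)=[CH2:5])=[O:4]>>C[Se:6][O:4][CH2:5][C:7](c1ccc(Cl)cc1)=[CH2:1]`

`C[Se@@:6]([CH2:1][C:7](c1ncco1)=[CH2:5])=[O:4]>>C[Se:6][O:4][CH2:5][C:7](c1ncco1)=[CH2:1]`

Each of the two reactions drawn here, read from left to right, is a [2,3]-sigmatropic rearrangement of an allylic sulfoxide or selenoxide (the Mislow-Evans type).

The single change between the two structures is the group on C7: the 4-chlorophenyl member carries a benzene ring with chlorine para to the point of attachment, and the oxazol-2-yl member carries an oxazole ring joined through the carbon that lies between its oxygen and nitrogen. Otherwise the two reactants are drawn alike. Each is an allylic selenoxide in which Se6 bears a methyl group, the doubly bonded oxygen O4 and the methylene carbon C1. C1 is joined to C7, and C7 is joined by a double bond to the terminal methylene carbon C5. In the same step of both reactions, C5-O4 forms and C1-Se6 breaks. C7-C1 rises to a double bond, while C5-C7 and Se6-O4 each drop to a single bond. The varied group is bonded to C7, an atom that neither gains nor loses a neighbour. C7 stands next to C5, which takes up the oxygen, and next to C1, which parts from selenium. Each product is an allylic selenenate ester: the methyl group stays on Se6, which is bonded to O4, and O4 to C5. C7 keeps the varied group and now carries C1 as its terminal methylene.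

No lower barrier is named where the two lie within 1.0 kcal/mol; the geometries come from B3LYP-D3(BJ)/def2-SVP for both kinds of energy, the harmonic frequencies from the same level; the two barriers have the same kind of zero: the reactant at its lowest located minimum; all barriers here come from one level, B3LYP-D3(BJ)/def2-SVP, in the gas phase; 298.15 K and 1 atm, ideal gas, are the conditions of the free energies.

In electronic energy the barrier is 10.9 kcal/mol for the 4-chlorophenyl member and 9.2 kcal/mol for the oxazol-2-yl member; the gap is 1.7 kcal/mol, and the lower barrier is the oxazol-2-yl member's.

The 4-chlorophenyl member's barrier stands at 10.9 kcal/mol and the oxazol-2-yl member's at 9.9 kcal/mol in free energy: the two lie 1.0 kcal/mol apart, too close to call.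

With the change of the kind of energy the 4-chlorophenyl member's barrier moves by 0.0 kcal/mol and the oxazol-2-yl member's by +0.7 kcal/mol; taken as the oxazol-2-yl member's barrier less the 4-chlorophenyl member's, the gap is -1.7 kcal/mol in electronic energy and -1.0 kcal/mol in free energy, a move of 0.7 kcal/mol.

Among 155 counted pairs that 130 reactions of the class form, by size, the median move is 0.3 kcal/mol for a barrier and 0.4 kcal/mol for a gap, and eight gaps of ten move by 1.0 kcal/mol or less; taken over the 99 pairs whose gap is called in electronic energy: the same order in free energy in 86, the other order in none, too close to call in 13; this pair is among those counted.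

Where a further pair of the class comes in, the gap in free energy is usually found within 1.0 kcal/mol of the gap in electronic energy; the barriers themselves move no further in this class: 0.3 kcal/mol in the median against 0.4 kcal/mol; none of these numbers says how accurate the harmonic treatment is.

Here the gap moves by 0.7 kcal/mol, which is within the allowance of 1.0 kcal/mol; the pair's order, called in electronic energy, comes too close to call in free energy.

How often such an estimate holds was counted on some computed cases of the class; for further cases it may hold less often.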